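What could the forecaster see? Only the drawn structures, the bonds that change, and the question. No energy, no distance, no bond order. I start from the same place.

The reactant is `C[C:6]1=[C:1](N)[N:9](O)[NH:3][NH:8]1`. A ring of five atoms. N9 carries the hydroxyl group and is bonded to C1. C1 carries the amino group and is drawn with a double bond to C6. C6 carries the methyl group and is bonded to N8. N8 is bonded to N3, and N3 is joined to N9. The product is `C/[C:6]([C:1](=[NH2+])[N-:9]O)=[NH+:8]/[NH-:3]`, an open chain. So the ring opens. N9-N3 breaks, and no new bond is drawn.

Now the forecaster's line of thought. The forecaster reasoned that a single bond between two saturated nitrogens is weak. It reasoned that repulsion between the lone pairs on the two nitrogens should loosen this bond further. The cleavage should then be easier than cutting a ring bond that involves carbon. The forecaster thought that the electron push has to develop through both sides of the ring at once, and it thought that the hydroxyl group would help only mildly. From this it guessed its barrier. The forecaster assumed that the product would not lie strongly below the reactant. It reasoned that the spreading of charge should mature only once the bond is largely gone. The saddle point was therefore expected past the midpoint, with the breaking bond stretched accordingly.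

I turn to the calculation, and I begin with geometry. The ring bond in question starts as N9-N3 measuring 1.42 Å at the reactant end of the path. At the saddle point the calculation gives N9-N3 measuring 1.98 Å at the transition state. On that distance: the forecast of 2.05 Å for N9-N3 came out 0.07 Å too long, which counts as a hit.

Next question: how high is the climb? One convention is needed before any energy: unless something else is named, an energy here is an electronic energy at ωB97M-V/def2-TZVP on geometries from B3LYP-D3(BJ)/def2-SVP in the gas phase, and a barrier is counted from the minimum at the reactant end of the path. The calculation gives a barrier in electronic energy above the minimum at the reactant end of the path at ωB97M-V/def2-TZVP//B3LYP-D3(BJ)/def2-SVP in the gas phase that comes to 26.3 kcal/mol. On the barrier: the blind forecast of 30.0 kcal/mol for the barrier in electronic energy above the minimum at the reactant end of the path at ωB97M-V/def2-TZVP//B3LYP-D3(BJ)/def2-SVP in the gas phase came out 3.7 kcal/mol too high.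

What lies at the other end? The calculation gives a -5.7 kcal/mol reaction energy in electronic energy between the minima at the two ends of the path at ωB97M-V/def2-TZVP//B3LYP-D3(BJ)/def2-SVP in the gas phase.

Now the look of the saddle point. I need a definition: by bond order is meant the Wiberg bond order in the IAO basis, by charge the IAO charge, at B3LYP-D3(BJ)/def2-SVP. The calculation gives N9-N3 with a bond order of 0.52 at the transition state. Around the ring it gives N9-C1 with a bond order of 1.23, N3-N8 with a bond order of 1.27 and C1-C6 with a bond order of 1.46. On the course of the path, along the path the bonds change in one stage. How far has the breaking bond come? By the calculation, N9-N3 stands at 56% of its change in bond order at the transition state. On the position of the saddle point: the blind forecast that the transition state would be late does not hold: the saddle point is central.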